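`CC(C)/[CH:3]=[S+:8]/[O-:5].C/[CH:7]=[CH:2]\C(F)(F)F>>CC(C)[C@H:3]1[S:8][O:5][C@H:2](C(F)(F)F)[C@@H:7]1C`

`CC(C)/[CH:3]=[S+:8]/[O-:5].CC/[CH:2]=[CH:7]\C>>CC[C@H:2]1[O:5][S:8][C@H:3](C(C)C)[C@H:7]1C`

The two reactions drawn here belong to one class: read from left to right, each is a 1,3-dipolar cycloaddition of a sulfine (a thiocarbonyl oxide) to an alkene.

The trifluoromethyl member and the ethyl member start from the same sulfine. Its carbon, C3, carries one hydrogen and an isopropyl group and is double-bonded to S8. S8 in turn carries O5, with a formal positive charge on S8 and a formal negative charge on O5. These three atoms are the part of the sulfine that reacts. The partner in each member is a cis alkene with a double bond between C7 and C2, and C7 carries a methyl group in both. The same two new bonds form in both members: C3-C7 and O5-C2. C3-S8 drops to a single bond, C7-C2 drops to a single bond, and the drawn products carry no formal charges. The one change lies on C2: the trifluoromethyl member has a trifluoromethyl group there, the ethyl member an ethyl group. That group is bonded directly to a reacting atom, the alkene carbon that receives O5. The products are five-membered rings made up of C3, S8, O5, C2 and C7, with the isopropyl group on C3, the methyl group on C7 and the varied group on C2. All three ring carbons are drawn with defined stereochemistry.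

No lower barrier is named where the two lie within 1.0 kcal/mol; the zero of both barriers is the separated molecules; one set of geometries, from the gas phase, serves both media; the kind of energy and the level stay the same throughout: electronic energy, at B3LYP-D3(BJ)/def2-SVP.

The trifluoromethyl member's barrier stands at 9.4 kcal/mol and the ethyl member's at 7.8 kcal/mol in the gas phase, a gap of 1.6 kcal/mol with the ethyl member as the lower.

In a conductor-like polarizable continuum model of acetonitrile the calculation gives 11.3 kcal/mol for the trifluoromethyl member and 9.9 kcal/mol for the ethyl member: the two lie 1.4 kcal/mol apart, and the ethyl member has the lower barrier.

Between the gas phase and the conductor-like model of acetonitrile the two barriers move by +1.9 kcal/mol (the trifluoromethyl member) and +2.1 kcal/mol (the ethyl member); taken as the ethyl member's barrier less the trifluoromethyl member's, the gap is -1.6 kcal/mol in the gas phase and -1.4 kcal/mol in the conductor-like model of acetonitrile, a move of 0.2 kcal/mol.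

Among 436 counted pairs that 356 reactions of the class form, a single barrier moves by a median of 2.2 kcal/mol, the gap of a pair by a median of 0.7 kcal/mol, signs left aside; eight of ten gaps keep within 1.1 kcal/mol; 297 of the pairs have a gap that is called in the gas phase: in the conductor-like model of acetonitrile the order is kept in 252 of these, turned round in none and too close to call in 45; this pair is among those counted.

Should a further pair of this class come up, what the gap is in the gas phase serves as the estimate in the conductor-like model of acetonitrile, and 1.1 kcal/mol is what eight of ten keep within; a barrier by itself moves by 2.2 kcal/mol in the median, at least twice as far as a gap (0.7 kcal/mol); the 1.1 kcal/mol comes from the spread of the gaps' moves and holds nothing of the error of the continuum model.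

This pair's own move of the gap, 0.2 kcal/mol, lies within the 1.1 kcal/mol of eight in ten; the order of the two holds, with the ethyl member the lower in the gas phase as in the conductor-like model of acetonitrile.

How often such an estimate holds was counted on some computed cases of the class; for further cases it may hold less often.

Oxidised sulfur needs a larger basis than def2-SVP. Outside that comparison, on the same geometries, the more reliable ωB97M-V/def2-TZVP gives gas-phase barriers of 21.8 kcal/mol for the trifluoromethyl member and 18.7 kcal/mol for the ethyl member.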